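Notes to self on the isoprene plus methylene lactone cycloaddition. The forecaster saw the two drawn reactants, the drawn product, the list of bonds that change, the level and the medium. It saw no computed length, no bond order and no energy. The labelled reaction is `C[C:2]([CH:6]=[CH2:9])=[CH2:5].O=C1OCC[C:8]1=[CH2:3]>>C[C:2]1=[CH:6][CH2:9][C@@:8]2(CCOC2=O)[CH2:3][CH2:5]1`. For the names used below, partner A is `[CH2:9]=[CH:6][C:2](=[CH2:5])C`, which bears C2, C5, C6 and C9, and partner B is `[CH2:3]=[C:8]1CCOC1=O`, which bears C3 and C8.

Reading the drawing: C9-C8 forms and C5-C3 forms, which closes a new ring of six carbons that shares the atom C8 with the lactone ring. C3 is a methylene end. C8 carries the lactone carbonyl carbon and a ring methylene, and in the product it has four carbon neighbours. The methyl group stands on C2, next to C5.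

Now the reasoning toward the guesses. The forecaster reasoned that the carbonyl group next to the exocyclic double bond would leave C3 as the electrophilic end of that bond. It thought that the methyl group should put the largest orbital weight of the four-carbon unit on C5. The contact of these two ends was therefore expected to be the tighter one at the saddle point. For C8 the forecaster argued that a carbon already carrying the ring and the carbonyl group should be approached from a greater distance, so that the two new bonds would be unequal in length. On the energy side the forecaster reasoned that bringing two molecules together in the gas phase should place the free-energy barrier above the electronic one, and that a methyl-bearing four-carbon partner with a moderately activated double bond should land in a middling range. The forecaster pictured both new bonds as still long compared with their final lengths, and it expected an early saddle point.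

On to the calculation. The reacting atoms form a ring of six atoms at an exo transition state, and the path runs in one stage. The optimised saddle point has a C9-C8 distance of 2.53 Å at the transition state. For that contact, the forecast of 2.42 Å for C9-C8 is 0.11 Å shorter than the calculated value and counts as a hit. The other new bond appears with a C5-C3 distance of 2.09 Å. The forecast of 2.12 Å for C5-C3 is 0.03 Å longer than the calculated value and counts as a hit.

How far along are the bonds? A convention is needed here: the bond orders are of Wiberg's kind, in the IAO basis and the charges are IAO charges, at B3LYP-D3(BJ)/def2-SVP. Bond by bond, C9-C8 has made 24% of its change in bond order at the transition state, and C5-C3 has made 44% of its change in bond order. Across both, the two forming bonds have made 34% of their change in bond order on average. As to where the saddle point lies on the path, the blind forecast that the transition state would be early holds: the saddle point is early.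

Energies come at the end of these notes, with their convention stated once: the level is ωB97M-V/def2-TZVP//B3LYP-D3(BJ)/def2-SVP in the gas phase and the energies are given in free energy (low modes after Grimme, 1 M), unless something else is named; a barrier is counted from the separated molecules. The product side comes out with a -30.6 kcal/mol reaction energy in free energy (low modes after Grimme, 1 M) between the separate, relaxed molecules of the two sides at ωB97M-V/def2-TZVP//B3LYP-D3(BJ)/def2-SVP in the gas phase. The climb to the saddle point is a 31.0 kcal/mol barrier in free energy (low modes after Grimme, 1 M) above the separated molecules at ωB97M-V/def2-TZVP//B3LYP-D3(BJ)/def2-SVP in the gas phase. Set against this number, the blind forecast of 27.0 kcal/mol for the barrier in free energy (low modes after Grimme, 1 M) above the separated molecules at ωB97M-V/def2-TZVP//B3LYP-D3(BJ)/def2-SVP in the gas phase lies 4.0 kcal/mol under the calculated value.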